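A: Take `O=[S:6]1(=O)[CH2:9][CH:2]=[CH:5][C@@H:7]1OC(F)(F)F`. It is a five-membered ring. S6 carries two oxygens, C9 is a methylene between S6 and C2, C2 and C5 share the ring's double bond, and C7 closes the ring back to S6.

B: And what sits on C7?

A: One hydrogen and a trifluoromethoxy group. The oxygen of that group is joined to C7 on one side and to a carbon with three fluorines on the other. C5 is the neighbour of C7, so the group stands right beside the ring's double bond. C9, at the other end of the sulfonyl group, bears hydrogens alone.

B: Then there is `O=[S:6]1(=O)[CH2:9][CH:2]=[CH:5][C@H:7]1OC(F)(F)F`.

A: Same atoms, same connections. The drawing differs at C7 alone, where the handedness is reversed, so the two reactants are mirror images. The hand drawn is arbitrary, as either enantiomer can take either of the paths we will compare.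

B: Which bonds have to change?

A: C9-S6 breaks and C7-S6 breaks, and sulfur dioxide leaves as `O=S=O`. C9-C2 rises to a double bond, C5-C7 rises to a double bond, and C2-C5 drops to a single bond.

B: Where is the fork, if the list of bonds is identical for both reactants?

A: In the arrangement about the C5-C7 double bond. One path gives the Z-alkene `[CH2:9]=[CH:2]/[CH:5]=[CH:7]\OC(F)(F)F` and the other gives the E-alkene `[CH2:9]=[CH:2]/[CH:5]=[CH:7]/OC(F)(F)F`. The trifluoromethoxy group stays on C7 in both products. We can call them the Z-alkene path and the E-alkene path.

B: What would one expect from the structures alone?

A: The forecaster pictured C7 rotating as the ring opens, with the oxygen swinging either away from the forming diene or toward it. Swinging away would give the E-alkene, and swinging toward it would give the Z-alkene. The forecaster reasoned that inward rotation would push the oxygen and its trifluoromethyl group against the inner hydrogen on C9 and the departing sulfur dioxide. The forecaster argued that the lone pairs on that oxygen would favour outward rotation, because inward rotation would make them overlap with the breaking carbon-sulfur bond. The forecaster thought that the trifluoromethyl group would weaken this effect without reversing it. The forecaster expected that the E-alkene path would have the lower barrier, and it guessed a size for the gap between the two.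

B: Now the barriers, as computed.

A: Unless something else is named, an energy here is an electronic energy at ωB97M-V/def2-TZVP on geometries from B3LYP-D3(BJ)/def2-SVP in the gas phase, and a barrier is counted from the reactant at its lowest located minimum. The blind forecast that the E-alkene path would have the lower barrier holds: the barrier in electronic energy above the reactant at its lowest located minimum at ωB97M-V/def2-TZVP//B3LYP-D3(BJ)/def2-SVP in the gas phase on the Z-alkene path, 32.4 kcal/mol, is higher than that on the E-alkene path, 30.3 kcal/mol.

B: And the size of the gap?

A: The blind forecast of 4.0 kcal/mol for the gap by which the E-alkene path would lie below the other, both barriers taken in electronic energy above the reactant at its lowest located minimum at ωB97M-V/def2-TZVP//B3LYP-D3(BJ)/def2-SVP in the gas phase, came out 1.9 kcal/mol too large, which counts as a hit.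

B: Put the two paths side by side, then.

A: The E-alkene path is favoured over the Z-alkene path, of the paths computed. In the calculation, the barrier in electronic energy above the reactant at its lowest located minimum at ωB97M-V/def2-TZVP//B3LYP-D3(BJ)/def2-SVP in the gas phase of the E-alkene path lies 2.1 kcal/mol below that of the Z-alkene path.

B: Let us look at the transition states. What kind of bond order do we use for them?

A: The bond orders are of Wiberg's kind, in the IAO basis, at B3LYP-D3(BJ)/def2-SVP. Set side by side at the saddle points, the two paths are about the same in the mean share of their change in bond order that the two breaking bonds have made, the share of its change in bond order that C9-S6 has made, the share of its change in bond order that C7-S6 has made and the synchronicity, all at the transition state.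

B: And the place of each saddle point along its path?

A: The transition state is central in both paths.

B: The two dienes differ at the C5-C7 double bond. What do the separated products come to in energy?

A: The reaction energy in electronic energy between the separate, relaxed molecules of the two sides at ωB97M-V/def2-TZVP//B3LYP-D3(BJ)/def2-SVP in the gas phase on the Z-alkene path, 10.5 kcal/mol, and that on the E-alkene path, 10.8 kcal/mol, are about the same.

B: The geometries come from a second level of theory. What pair of barriers does that level give by itself?

A: For that pair, the barrier in electronic energy above the reactant at its lowest located minimum at B3LYP-D3(BJ)/def2-SVP in the gas phase on the E-alkene path, 16.1 kcal/mol, is lower than that on the Z-alkene path, 18.3 kcal/mol.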